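Start with what sits on the atoms that have to react. One partner, `C=[N+]1CCC(=O)[N-]1`, is a five-membered ring with two nitrogens side by side, a carbonyl group and two methylene groups. With labels it reads `O=C1CC[N+:2](=[CH2:4])[N-:9]1`. N2 carries the positive charge, a ring methylene and a double bond out of the ring to C4, and C4 has only hydrogens on it. N9 carries the negative charge and sits right next to the carbonyl carbon. The other partner, `C1CC1[CH:6]=[CH2:7]`, is a plain alkene with two different ends: C6 bears the cyclopropyl group and one hydrogen, while C7 is a methylene end.

As drawn, the whole change is `O=C1CC[N+:2](=[CH2:4])[N-:9]1.C1CC1[CH:6]=[CH2:7]>>O=C1CC[N:2]2[CH2:4][C@@H:6](C3CC3)[CH2:7][N:9]12`.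

As drawn, from left to right, this step is a 1,3-dipolar cycloaddition of an azomethine imine to an alkene.

Two bonds form, C4-C6 and N9-C7. The carbon that bears the cyclopropyl group ends up on C4, and the methylene end ends up on the nitrogen beside the carbonyl. C4-N2 drops to a single bond, and C6-C7 drops to a single bond. The two nitrogens stay bonded to each other, so the new ring is fused to the old one along that link. The cyclopropyl group comes through as drawn, now on a ring carbon. The path followed here runs through the exo transition state.

Now for the numbers. Unless something else is named, barriers are counted from the complex of the two partners and given in electronic energy, in the gas phase, at B3LYP-D3(BJ)/def2-SVP. Charges are IAO charges and bond orders are Wiberg bond orders in the IAO basis.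

The bonds to watch are C4-C6 and N9-C7, and the point at 2% of the stretch of the path in which the bonds change has an electronic energy at B3LYP-D3(BJ)/def2-SVP in the gas phase of 7.0 kcal/mol above the complex of the two partners, with 2.80 Å for C4-C6 (bond order 0.05), 2.65 Å for N9-C7 (0.05).

Where does the transition state lie? The transition state comes at 47% of the stretch of the path in which the bonds change.

How high does it stand? The calculation finds a 16.1 kcal/mol barrier above the complex of the two partners, in electronic energy at B3LYP-D3(BJ)/def2-SVP in the gas phase. Beside it stands an 18.5 kcal/mol barrier above the complex of the two partners, in electronic energy at ωB97M-V/def2-TZVP//B3LYP-D3(BJ)/def2-SVP in the gas phase.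

How far along are the two forming bonds at the transition state? At the transition state the two forming bonds stand, on average, at 37% of their change in bond order; under 40% counts as early and over 60% as late, so it is early; the per cent of the stretch measures something else, the place on the way.

The path has a single stage.

Back to C4-C6 and N9-C7: the point at 76% of the stretch of the path in which the bonds change has an electronic energy at B3LYP-D3(BJ)/def2-SVP in the gas phase of 1.8 kcal/mol above the complex of the two partners, with 1.74 Å for C4-C6 (bond order 0.83), 1.94 Å for N9-C7 (0.68).

The point at 76% of that stretch is not the path's end: its energy stands 34.5 kcal/mol above the minimum at the product end of the path.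

The step has a reaction energy of -32.7 kcal/mol between the minima at the two ends of the path, in electronic energy at B3LYP-D3(BJ)/def2-SVP in the gas phase.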